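`CC(=O)[N-:3]/[N+:6](C)=[N:9]/C.C[CH:8]=[CH2:1]`

Start with what hangs on the reacting atoms. The three-nitrogen partner is a chain N3, N6, N9. N3 carries the acetyl group and the formal negative charge. N6, in the middle, carries a methyl group and the formal positive charge, and it is double-bonded to N9, which carries a methyl group of its own. The other partner is propene: C8 carries the methyl group and one hydrogen, and C1 is the methylene end of the double bond. The reaction as drawn is `CC(=O)[N-:3]/[N+:6](C)=[N:9]/C.C[CH:8]=[CH2:1]>>CC(=O)[N:3]1[N:6](C)[N:9](C)[CH2:1][C@H:8]1C`.

Now walk through it as you would at a whiteboard. The two ends of the nitrogen chain are N3 and N9, and the two ends of the alkene are C8 and C1, so the chain can add across the double bond. The drawing pairs them one way: N9 goes to the methylene end, and N3, the nitrogen with the acetyl group, goes to the carbon with the methyl group. N9-C1 forms and N3-C8 forms in the same step. N9-N6 drops to a single bond, and C1-C8 drops to a single bond. Both formal charges are gone in the product, where each nitrogen has three single bonds.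

The product is a five-membered ring of three nitrogens in a row and two carbons. Each ring nitrogen keeps its group: acetyl on N3, methyl on N6 and on N9. The ring carbon next to N3 is C8, a marked stereocentre with its methyl group, and C1 is a ring methylene next to N9. Every atom of both partners ends up in the ring or on it, with no leaving group and no by-product to deal with.

The drawing settles which bonds change; the height of the barrier takes a calculation. No structure was relaxed in a solvent: each number there rests on single points at the gas-phase geometries and is set against the gas phase; energies are electronic, at B3LYP-D3(BJ)/def2-SVP, the barrier counted from the complex of the two partners; 0.5 kcal/mol or less counts as about the same. For the exo transition state of this step, the calculation finds a barrier of 14.3 kcal/mol in the gas phase. For acetonitrile, the conductor-like model raises the barrier by 1.3 kcal/mol; SMD raises it by 1.2 kcal/mol. For toluene, the conductor-like model raises the barrier by 0.8 kcal/mol; SMD raises it by 0.4 kcal/mol: the second counts as about the same as in the gas phase. Acetonitrile and toluene leave the barrier about where the other does, 0.5 kcal/mol apart, both in the conductor-like model. By charge is meant the IAO charge. The labelled atoms are N3, N6 and N9 of the nitrogen chain and C1 and C8 of the alkene: N9-C1 and N3-C8 form at them, and N9-N6 and C1-C8 drop to single bonds. The labelled atoms bear 0.29 e less charge, whatever its sign, at the transition state than at the reactant end of the path. Of every 100 steps computed alike whose labelled atoms bear over 0.10 e less charge, signs aside, at the transition state, acetonitrile in the conductor-like model lowers the barrier in 31, leaves it about the same in 36 and raises it in 33: this step is one of the 33 with the higher barrier; in SMD acetonitrile raises this step's barrier.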